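`Cl[C:5]([CH:3]=[CH2:7])=[CH2:1].C/[CH:9]=[CH:8]/[N+](=O)[O-]`

Let us start with the bonds. C7-C9 forms and C1-C8 forms; these are the two new bonds between the molecules. Inside the diene `Cl[C:5]([CH:3]=[CH2:7])=[CH2:1]`, C7-C3 drops to a single bond and C5-C1 drops to a single bond, while C3-C5 rises to a double bond. In the partner `C/[CH:9]=[CH:8]/[N+](=O)[O-]`, C9-C8 drops to a single bond. What we draw on the right of the board is `C[C@@H:9]1[CH2:7][CH:3]=[C:5](Cl)[CH2:1][C@H:8]1[N+](=O)[O-]`, a six-membered carbocycle with the chlorine still on C5, the nitro group on C8 and the methyl group on C9.

At the saddle point the reacting atoms form a ring of six atoms, and the arrangement located is the endo one. We have a single set of optimised structures to work with: the saddle point and the minima on both sides of it. Every other level we bring in is a single point on those structures.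

Before any energy goes on the board, we fix the convention: the level is B3LYP-D3(BJ)/def2-SVP in the gas phase and the energies are given in electronic energy, unless something else is named; a barrier is counted from the separated molecules.

Now the questions. How high is the barrier, and by how much does that number differ when we keep the structures and change the level? We take the levels by name: the same functional with the triple-zeta basis set, and then the two other functionals with that same basis set.

We write down the shifts before the barriers. To begin, set against B3LYP-D3(BJ)/def2-SVP, B3LYP-D3(BJ)/def2-TZVP//B3LYP-D3(BJ)/def2-SVP raises the barrier, counted from the separated molecules, by 4.3 kcal/mol, both in electronic energy in the gas phase. For the next level on our list, set against B3LYP-D3(BJ)/def2-SVP, M06-2X/def2-TZVP//B3LYP-D3(BJ)/def2-SVP raises the barrier, counted from the separated molecules, by 5.6 kcal/mol, both in electronic energy in the gas phase. And for the remaining one, set against B3LYP-D3(BJ)/def2-SVP, ωB97X-D/def2-TZVP//B3LYP-D3(BJ)/def2-SVP raises the barrier, counted from the separated molecules, by 8.4 kcal/mol, both in electronic energy in the gas phase.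

With the shifts written down, we can put the barriers themselves beside them, in the same order of levels. What does each level say for this one saddle point? Here, on the geometries optimised at B3LYP-D3(BJ)/def2-SVP, the saddle point's and those of the minima on both sides, the barrier in electronic energy above the separated molecules in the gas phase comes to 12.5 kcal/mol at B3LYP-D3(BJ)/def2-SVP, 16.8 kcal/mol at B3LYP-D3(BJ)/def2-TZVP, 18.1 kcal/mol at M06-2X/def2-TZVP and 20.8 kcal/mol at ωB97X-D/def2-TZVP.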